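Let us begin at the board with the groups on the reacting atoms, and here is the step as drawn: `Fc1ccc([N:7]=[N+:5]=[N-:3])cc1.O=C1OC(=O)[CH:2]=[CH:6]1>>O=C1OC(=O)[C@H:2]2[N:3]=[N:5][N:7](c3ccc(F)cc3)[C@@H:6]12`. N7 carries the aryl ring with its fluorine para to that nitrogen, N5 is the central nitrogen of the chain, and N3 is the bare terminal nitrogen. C2 and C6 are the two ends of the carbon-carbon double bond, each bears one hydrogen, and each sits next to a carbonyl group of the five-membered anhydride ring.

The step drawn here, read from left to right, is a 1,3-dipolar cycloaddition of an azide to an alkene. Partner A is `[N-:3]=[N+:5]=[N:7]c1ccc(F)cc1`, which bears N3, N5 and N7, and partner B is `O=C1[CH:6]=[CH:2]C(=O)O1`, which bears C2 and C6. N7-C6 and N3-C2 are the two new bonds, and they close a five-membered ring of C2, N3, N5, N7 and C6. C6-C2 drops to a single bond, and N7-N5 drops to a single bond as well.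

Before we look at any numbers, we ask what a forecaster would make of this drawing. The forecaster reasoned that the two carbonyl groups would make partner B strongly electron-poor. It reasoned that the filled orbital of partner A would then donate into the empty orbital of partner B. That filled orbital was mistakenly thought to be weighted most heavily on N3, whereas in an azide the larger weight is on the substituted nitrogen, here N7. The forecaster thought the aryl ring on N7 would delocalise the electron density of that nitrogen and encumber it. The forecaster expected N3-C2 to be further along and shorter at the transition state, with N7-C6 noticeably longer there. The forecaster thought conjugation with the aryl ring would raise the cost of bending partner A. It reasoned that the low-lying empty orbital of partner B would compensate substantially. The barrier should come from the balance of those two.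

Now to the saddle point. The optimised structure has lengths of 2.06 Å for N7-C6 and 2.06 Å for N3-C2 at the transition state. The forecast of 2.32 Å for N7-C6 is 0.26 Å longer than the calculated value. The forecast of 2.05 Å for N3-C2 is 0.01 Å shorter than the calculated value and counts as a hit. Along the path N3-C2 and N7-C6 change together, and along the path the bonds change in one stage.

How far has each forming bond come? Bond orders are Wiberg bond orders in the IAO basis and charges are IAO charges, at B3LYP-D3(BJ)/def2-SVP. N7-C6 has covered 40% of the way to its product bond order at the transition state, and N3-C2 has covered 42% of the way to its product bond order. The bond order of N7-C6 at the transition state, 0.38, and that of N3-C2, 0.41, are about the same. The comparison of the two bonds: the blind forecast that N3-C2 would be further along than N7-C6 at the transition state stays open: the calculation does not settle it. On where the saddle point stands, the transition state is central.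

How high is the climb? Unless the sentence names something else, read every energy as electronic energy at ωB97M-V/def2-TZVP on geometries from B3LYP-D3(BJ)/def2-SVP in the gas phase and every barrier as measured from the separated molecules. The calculation gives a 15.8 kcal/mol barrier in electronic energy above the separated molecules at ωB97M-V/def2-TZVP//B3LYP-D3(BJ)/def2-SVP in the gas phase. The blind forecast of 20.0 kcal/mol for the barrier in electronic energy above the separated molecules at ωB97M-V/def2-TZVP//B3LYP-D3(BJ)/def2-SVP in the gas phase lies 4.2 kcal/mol over the calculated value.

What does it cost to bend each partner into shape? The 23.5 kcal/mol of electronic energy to distort partner A, the 9.1 kcal/mol of electronic energy to distort partner B and the electronic interaction energy of -22.5 kcal/mol between them add up to the barrier of 10.1 kcal/mol in electronic energy above the separated molecules at B3LYP-D3(BJ)/def2-SVP in the gas phase.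

Where does the step end? The path closes with a reaction energy of -24.2 kcal/mol in electronic energy between the separate, relaxed molecules of the two sides at ωB97M-V/def2-TZVP//B3LYP-D3(BJ)/def2-SVP in the gas phase.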